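What does it cost to bring these two partners to their transition state? Let us put the reaction on the board: `[O-:6][C:1]([C@H]1O[C@@H]1c1ccccc1)=O.c1cc(F)ccc1[CH2:4][Br:8]>>[C@@H]1([C:1](=O)[O:6][CH2:4]c2ccc(cc2)F)[C@@H](c2ccccc2)O1.[Br-:8]`. The change drawn is a substitution of halide by a carboxylate.

We read the drawing slowly. As drawn, O6-C4 forms and C4-Br8 breaks. C4 is a methylene carbon, bonded to Br8 and to a benzene ring that carries fluorine para to it. O6 bears the formal negative charge of the substrate, and it is bonded to C1, the carboxylate carbon, which also holds a doubly bonded oxygen. The substrate also contains a three-membered ring of two carbons and one oxygen, and one of those ring carbons bears a phenyl group. In the products the formal negative charge stands on Br8. C1-O6 is drawn single on both sides, so the drawing alone is silent on that bond.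

That leaves us several questions for the board. How close do O6 and C4 come at the transition state, and how long is C4-Br8 there? Do O6, C4 and Br8 lie on a line? Which partner gives electrons?

Let us look at the saddle point. The optimised structure shows lengths of 2.09 Å for O6-C4 and 2.46 Å for C4-Br8 in the transition state. We set two other pictures beside it: C4-Br8 measuring 1.98 Å at the path's reactant end, and O6-C4 measuring 1.46 Å at the product end of the path. Now the three atoms: the computation gives O6-C4-Br8 at 166° at the saddle.

One note before we turn to the bonds themselves: GFN2-xTB gave both the charges and the Wiberg bond orders. Computed for this picture, we have a bond order of 0.27 for O6-C4 at the saddle beside a bond order of 0.51 for C4-Br8. The bond the drawing left silent gets its number too, with a bond order of 1.40 for C1-O6. As for the electrons, the substrate has given up charge at the transition state, and the fluorobenzyl bromide has taken up charge at the transition state.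

How high, then, does this structure stand? Both energies and geometries come from OrbMol v2, a neural network potential. Energies are gas-phase free energy (298 K, 1 atm, Grimme's treatment of low modes), counted from the partners' complex, save where noted. In the calculation, the two partners face a 13.3 kcal/mol barrier. The path started from a single starting conformer. The potential aims to copy ωB97M-V in def2-TZVPD.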